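`c1coc([N+:4]#[C-:8])n1.CS[c:3]1[n:1][n:9][c:10](SC)[n:6][n:5]1`

Start with the carbon that reacts. In the isocyanide, the terminal carbon C8 is bonded to N4 alone, and N4 is attached to an oxazole ring at the ring carbon that lies between the ring oxygen and the ring nitrogen. The tetrazine is a six-membered ring with four nitrogens. Its two carbons, C3 and C10, stand opposite each other, and each bears a methylthio group. C3 has N1 and N5 as neighbours in the ring; C10 has N9 and N6.

What do these two molecules become? The reaction as drawn is `c1coc([N+:4]#[C-:8])n1.CS[c:3]1[n:1][n:9][c:10](SC)[n:6][n:5]1>>CS[C@@:3]12[C:8](=[N:4]c3ncco3)[C@@:10](SC)([N:9]=[N:1]1)[N:6]=[N:5]2`. As drawn, from left to right, this step is a [4+1] cycloaddition of an isocyanide to a 1,2,4,5-tetrazine.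

Which bonds change? C8 ends up bonded to both ring carbons: C8-C3 forms and C8-C10 forms. C8-N4 stands as a double bond on the right, and N4 stays on the oxazole ring. N5-N6 and N9-N1 rise to double bonds. C3-N5, C3-N1, N6-C10 and C10-N9 drop to single bonds. C3 and C10 each keep their methylthio group.

How high is the saddle point between these two sides, and how far does that number differ from level to level? The saddle point and the minima on both sides were optimised at B3LYP-D3(BJ)/def2-SVP, and every other level here is a single point on those geometries. Unless something else is named, an energy here is an electronic energy at B3LYP-D3(BJ)/def2-SVP in the gas phase and a barrier is counted from the separated molecules. The calculation finds a barrier that comes to 16.5 kcal/mol in electronic energy above the separated molecules at B3LYP-D3(BJ)/def2-SVP in the gas phase. The step comes with a -3.4 kcal/mol reaction energy in electronic energy between the separate, relaxed molecules of the two sides at B3LYP-D3(BJ)/def2-SVP in the gas phase.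

What comes out at PBE0-D3(BJ)/def2-SVP? This single point yields a barrier that comes to 11.2 kcal/mol in electronic energy above the separated molecules at PBE0-D3(BJ)/def2-SVP//B3LYP-D3(BJ)/def2-SVP in the gas phase. For the two sides it yields a -12.7 kcal/mol reaction energy in electronic energy between the separate, relaxed molecules of the two sides at PBE0-D3(BJ)/def2-SVP//B3LYP-D3(BJ)/def2-SVP in the gas phase. In electronic energy in the gas phase, the change from B3LYP-D3(BJ)/def2-SVP to PBE0-D3(BJ)/def2-SVP//B3LYP-D3(BJ)/def2-SVP lowers the barrier, counted from the separated molecules, by 5.3 kcal/mol.

And at ωB97X-D/6-311+G(d,p), where the basis set changes as well? Here the step has a barrier that comes to 19.5 kcal/mol in electronic energy above the separated molecules at ωB97X-D/6-311+G(d,p)//B3LYP-D3(BJ)/def2-SVP in the gas phase. The two sides are set apart by a -6.6 kcal/mol reaction energy in electronic energy between the separate, relaxed molecules of the two sides at ωB97X-D/6-311+G(d,p)//B3LYP-D3(BJ)/def2-SVP in the gas phase. In electronic energy in the gas phase, the change from B3LYP-D3(BJ)/def2-SVP to ωB97X-D/6-311+G(d,p)//B3LYP-D3(BJ)/def2-SVP raises the barrier, counted from the separated molecules, by 3.0 kcal/mol.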